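Can you walk me through `C=[N:4][C:8](=O)C[C:9](N)=[O:1]>>C=[N:4][C:9]1(N)C[C:8](=O)[O:1]1`: which bonds change, and how much does its barrier depend on the calculation?

Two bonds have to form, C9-N4 and C8-O1; C8-N4 has to break, and C9-O1 drops to a single bond. A class means here the same pattern of bonds that form, break or change their order, between the same elements; its members are steps of two public data sets, computed anew.

Let us start with the reactant as drawn, an open chain with no ring anywhere. At one end stands a methylene group, joined by a double bond to N4. N4 is joined by a single bond to the carbonyl carbon C8, which also bears a carbonyl oxygen without a label. From C8 the chain runs through a methylene carbon to C9, the carbon of a primary amide group: C9 bears an amino group and is double-bonded to O1.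

Now read the changes as an exchange of partners. N4 leaves C8 and joins C9, while O1 stays on C9 and gains C8 as a second neighbour. At the saddle point the reacting atoms C8, N4, C9 and O1 form a ring of four atoms.

Several parts of the molecule appear in no bond change. The double bond between N4 and its methylene group is drawn the same on both sides, and so are the amino group on C9 and the unlabelled carbonyl oxygen on C8. The methylene carbon between C8 and C9 keeps both of its bonds to those atoms, and no hydrogen changes its place.

New in the product is a ring of four atoms: C9, O1, C8 and that methylene carbon. C9 now bears the amino group and the imine nitrogen N4 beside its two ring bonds, and C8 is a lactone carbonyl carbon.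

Electronic energies in the gas phase, barriers from the minimum at the reactant end of the path; both levels on geometries from B3LYP-D3(BJ)/def2-SVP. The barrier of this step: 75.1 kcal/mol at M06-2X/def2-TZVP; 72.8 kcal/mol at ωB97M-V/def2-TZVP; the move, -2.3 kcal/mol. Among the 96 steps of its class computed alike the median move is -0.6 kcal/mol; between -2.4 kcal/mol and +0.5 kcal/mol lie eight of ten: this step lies inside that span. The barrier at M06-2X/def2-TZVP with the class's median added came within 1.8 kcal/mol of the barrier at ωB97M-V/def2-TZVP in eight of ten or more of these steps: allow for as much on a next step of the class. For this step too the sum came within the allowance: 74.5 kcal/mol, 1.7 kcal/mol from its barrier at ωB97M-V/def2-TZVP; without the median added the miss is 2.3 kcal/mol; this step is one of the 96 steps counted.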